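`[RhH:1]<-1(<-[C-]#[O+])(<-[C-]#[O+])(<-[P:5](C)(C)C)<-[CH:4](C[C@@]2(c3c(ccc(-c4cc(ccc4)Cl)c3)N=C(O2)S)C)=[CH2:3]1`

Begin with the organic partner: an alkene at the tip of a side arm, held side-on to rhodium through C3 and C4. A methylene group links C4 to a ring carbon that also carries a methyl group. That carbon belongs to a six-membered ring of oxygen and nitrogen, fused to a benzene ring. A thiol sits on the ring carbon between oxygen and nitrogen, and a chlorophenyl group hangs from the benzene ring. Here is the step: `[RhH:1]<-1(<-[C-]#[O+])(<-[C-]#[O+])(<-[P:5](C)(C)C)<-[CH:4](C[C@@]2(c3c(ccc(-c4cc(ccc4)Cl)c3)N=C(O2)S)C)=[CH2:3]1>>[Rh:1]([C@@H:4]([CH3:3])C[C@@]1(C)OC(S)=Nc2ccc(cc12)-c1cccc(Cl)c1)(<-[C-]#[O+])(<-[C-]#[O+])<-[P:5](C)(C)C`.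

The step is a hydride shift from rhodium to the end carbon of a bound alkene. Which bonds are in play? In the drawing C3-H1 forms while Rh1-H1 and Rh1-C3 break. The neural network potential OrbMol v2 produced the coordinates and energies. What else sits on the metal, beside H1 and the alkene? At the start Rh1 holds trimethylphosphine and two carbon monoxide ligands. And how do you read the drawing? An arrow marks a ligand atom that lends electrons to the metal, and neighbouring carbons with arrows are held side-on as one unit.

Now, what does the drawing leave open? How must the alkene lie before H1 can reach C3? At the start the alkene lies across the line from Rh1 to H1, so its turn is part of the climb. Do other arrangements around rhodium enter the story? Forms with the ligands rearranged were not computed. Does the account cover the steps around this one? The other steps of the cycle were not calculated.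

Let us walk the path. Where is H1 as the climb begins? In the first minimum Rh1-H1 is 1.57 Å, at the transition state 1.62 Å. And when does it settle on the end carbon? C3-H1 is 1.62 Å in the transition structure and 1.09 Å in the second minimum. What happens to the side-on hold? At the transition state Rh1-C3 stands at 2.25 Å, and at the saddle point Rh1-C4 stands at 2.14 Å. C4-C3 runs from 1.40 Å through 1.43 Å at the saddle point to 1.54 Å. What shape does the moving atom trace between metal and carbon? The angle C4-Rh1-H1 is 78° at the transition state, and the angle Rh1-H1-C3 measures 88° at the saddle. And the phosphorus ligand? Rh1-P5 is 2.35 Å in the first minimum and 2.30 Å in the transition state.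

How were the energies obtained? OrbMol v2 was fitted to ωB97M-V/def2-TZVPD, and a small network taught at that level on like steps corrected the electronic energies. Electronic energies hold no zero-point energy, and a hydrogen moves in this step. Energies are gas-phase electronic energy, measured from the starting minimum. What does the climb cost? The path passes over a 15.8 kcal/mol barrier. One starting conformer lies behind the barrier. Where does the path end? Counted from the start, the final form is 2.8 kcal/mol lower. From that end point, you face 18.6 kcal/mol for the reverse step.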